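The reacting atoms of this step all stand in one molecule, on selenium and on the carbon next to it, as the drawing shows: `C[Se@:8](=[O:6])[C:1](C)(CCC(F)F)[CH3:2]>>C[Se:8][OH:6].C[C:1](CCC(F)F)=[CH2:2]`. As drawn, from left to right, this step is a selenoxide syn elimination.

In the reactant `C[Se@:8](=[O:6])[C:1](C)(CCC(F)F)[CH3:2]`, Se8 carries a methyl group and the doubly bonded oxygen O6, and the drawing gives it a defined configuration. Its third substituent is C1, a quaternary carbon. Beyond selenium, C1 bears a methyl group, a chain of two methylene units ending in a difluoromethyl group, and the methyl carbon C2, which holds H2 among its three hydrogens. Read along the connections, the atoms O6, Se8, C1, C2 and H2 make one unbranched path from the oxygen to the hydrogen. H2-C2 breaks and H2-O6 forms. C1-Se8 breaks, Se8-O6 drops to a single bond, and C2-C1 rises to a double bond. One molecule gives two: in `C[Se:8][OH:6]`, O6 bears the former H2 as a hydroxyl group on selenium, and in `[CH2:2]=[C:1](C)CCC(F)F`, C2 is a methylene end on C1.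

Both barriers count from the reactant at its lowest located minimum, at B3LYP-D3(BJ)/def2-SVP in the gas phase, with geometries and harmonic frequencies of that level; in this class one molecule passes through the saddle point. The energy that vibrations keep at absolute zero, the zero-point energy, differs between starting point and saddle point: that difference is added to the electronic barrier. A correction of -3.3 kcal/mol leads from this step's barrier of 17.9 kcal/mol in electronic energy to 14.6 kcal/mol with zero-point energy. 158 of this class's steps give a median correction of -3.6 kcal/mol; their middle four fifths span -3.9 kcal/mol to -3.1 kcal/mol; the step told here lies inside that range. For a further step of the class: its electronic barrier less 3.6 kcal/mol, margin 0.5 kcal/mol: enough in at least four of five counted steps. For this step the median correction gives 14.3 kcal/mol, the computed barrier 14.6 kcal/mol: a gap of 0.3 kcal/mol, inside the margin.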